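The reactant `c1ccc([C:9](=[O:1])[CH2:3][SiH3:4])nc1` is a ketone: C9 carries O1 by a double bond, and its two other neighbours are the methylene carbon C3 and a ring carbon. That ring has six atoms, one of them a nitrogen, and the nitrogen stands next to the ring carbon that bears the side chain. C3 in turn carries the silyl group through Si4, so the chain of reacting atoms runs Si4, C3, C9, O1. In the product `c1ccc([C:9]([O:1][SiH3:4])=[CH2:3])nc1` the silyl group is bonded to O1 and C3 is a methylene end. The Si4-O1 bond forms and the Si4-C3 bond breaks; C3-C9 rises to a double bond and C9-O1 drops to a single bond. The step drawn here, read from left to right, is a 1,3-shift of a silyl group from carbon to oxygen. How high does the saddle point between these two minima lie, and what does the step release or cost from end to end? How far does each of those two numbers differ from one level of theory to the next? The saddle point and the minima on both sides were optimised at B3LYP-D3(BJ)/def2-SVP, and each other level named below is a single point on those structures. The setting, unless another is named: electronic energy, B3LYP-D3(BJ)/def2-SVP, the gas phase, with a barrier measured from the reactant at its lowest located minimum. The calculation finds a barrier of 33.6 kcal/mol in electronic energy above the reactant at its lowest located minimum at B3LYP-D3(BJ)/def2-SVP in the gas phase. For the two ends of the step it yields a reaction energy that comes to -6.8 kcal/mol in electronic energy between the reactant and the product, each at its lowest located minimum at B3LYP-D3(BJ)/def2-SVP in the gas phase. What becomes of these numbers when only the basis set is exchanged? Single points with that exchange give a barrier of 32.7 kcal/mol in electronic energy above the reactant at its lowest located minimum at B3LYP-D3(BJ)/6-31G(d)//B3LYP-D3(BJ)/def2-SVP in the gas phase. The two ends, on those same single points, have a reaction energy that comes to -5.6 kcal/mol in electronic energy between the reactant and the product, each at its lowest located minimum at B3LYP-D3(BJ)/6-31G(d)//B3LYP-D3(BJ)/def2-SVP in the gas phase. From B3LYP-D3(BJ)/def2-SVP to B3LYP-D3(BJ)/6-31G(d)//B3LYP-D3(BJ)/def2-SVP the barrier, counted from the reactant at its lowest located minimum, moves by 0.9 kcal/mol: the two values count as about the same; both barriers are in electronic energy in the gas phase. Which values appear when that basis set stays and the functional is exchanged? This single point delivers a barrier of 32.2 kcal/mol in electronic energy above the reactant at its lowest located minimum at M06-2X/6-31G(d)//B3LYP-D3(BJ)/def2-SVP in the gas phase. From end to end it returns a reaction energy that comes to -6.6 kcal/mol in electronic energy between the reactant and the product, each at its lowest located minimum at M06-2X/6-31G(d)//B3LYP-D3(BJ)/def2-SVP in the gas phase. From B3LYP-D3(BJ)/def2-SVP to M06-2X/6-31G(d)//B3LYP-D3(BJ)/def2-SVP the barrier, counted from the reactant at its lowest located minimum, falls by 1.4 kcal/mol; both barriers are in electronic energy in the gas phase. One level remains, with another functional and another basis set. Its single point on the saddle point and the minima supplies a barrier of 32.5 kcal/mol in electronic energy above the reactant at its lowest located minimum at ωB97X-D/def2-TZVP//B3LYP-D3(BJ)/def2-SVP in the gas phase. Across the two ends, that single point yields a reaction energy that comes to -5.7 kcal/mol in electronic energy between the reactant and the product, each at its lowest located minimum at ωB97X-D/def2-TZVP//B3LYP-D3(BJ)/def2-SVP in the gas phase. From B3LYP-D3(BJ)/def2-SVP to ωB97X-D/def2-TZVP//B3LYP-D3(BJ)/def2-SVP the barrier, counted from the reactant at its lowest located minimum, falls by 1.1 kcal/mol; both barriers are in electronic energy in the gas phase.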